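`COC(=O)C[C:2]1=[C:1](C)[CH2:6]O[CH2:7]1>>COC(=O)C[c:2]1[c:1](C)[cH:6]o[cH:7]1.[H][H]`

`COC(=O)c1ccc([C:2]2=[C:1](C)[CH2:6]O[CH2:7]2)cc1>>COC(=O)c1ccc(-[c:2]2[c:1](C)[cH:6]o[cH:7]2)cc1.[H][H]`

The two reactions drawn here belong to one class: read from left to right, each is a loss of dihydrogen from a five-membered ring (a 1,4-elimination across the ring).

Both the (methoxycarbonyl)methyl member and the 4-(methoxycarbonyl)phenyl member start from the same ring: five members, four carbons and one oxygen, with a double bond between C1 and C2 and a methyl group on C1. The oxygen is flanked by two methylene carbons, C6 and C7; C6 is bonded to C1, and C7 to C2. The reacting hydrogens are H6 on C6 and H7 on C7. In both reactions the H6-H7 bond forms, and the H6-C6 and C7-H7 bonds break. As the products are drawn, C6-C1 and C2-C7 each rise to a double bond, and C1-C2 drops to a single bond. The ring stays closed and keeps its oxygen.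

The one group that is changed stands on C2. In the (methoxycarbonyl)methyl member, C2 carries a methylene carbon bearing a methyl ester. In the 4-(methoxycarbonyl)phenyl member, C2 carries a benzene ring directly, with the methyl ester at the ring position opposite that bond. C2 bears no reacting hydrogen, but its bonds to C1 and C7 are among those redrawn, and it stands next to C7, one of the two carbons from which a hydrogen departs. The ester group itself lies further off in each member. Each member gives a furan that retains the changed group on C2 and the methyl group on C1, and dihydrogen is the second product.

The level B3LYP-D3(BJ)/def2-SVP and the gas phase apply to every barrier here; either member's barrier starts from the reactant at its lowest located minimum; both kinds of energy rest on the geometries computed at B3LYP-D3(BJ)/def2-SVP, and the harmonic frequencies are computed there too; no lower barrier is named where the two lie within 1.0 kcal/mol; a free energy here means 298.15 K and an ideal gas at 1 atm for every molecule.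

The (methoxycarbonyl)methyl member comes to a barrier of 52.1 kcal/mol in electronic energy, the 4-(methoxycarbonyl)phenyl member to one of 51.1 kcal/mol, a gap of 1.0 kcal/mol: too close to call.

For the (methoxycarbonyl)methyl member the barrier in free energy is 48.3 kcal/mol, for the 4-(methoxycarbonyl)phenyl member it is 47.1 kcal/mol; the 4-(methoxycarbonyl)phenyl member's is the lower by 1.2 kcal/mol.

The change from electronic energy to free energy moves the (methoxycarbonyl)methyl member's barrier by -3.8 kcal/mol and the 4-(methoxycarbonyl)phenyl member's by -4.0 kcal/mol; with its sign, as the 4-(methoxycarbonyl)phenyl member's barrier less the (methoxycarbonyl)methyl member's, the gap reads -1.0 kcal/mol and then -1.2 kcal/mol: a move of 0.2 kcal/mol.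

For the 213 pairs counted in this class, which 178 reactions make up, a single barrier moves by a median of 4.1 kcal/mol, the gap of a pair by a median of 0.3 kcal/mol, signs left aside; eight of ten gaps stay within 0.6 kcal/mol; where the gap is called in electronic energy, in 60 pairs, the order holds in free energy in 41, turns in none and is too close to call in 19; this pair is one of those counted.

Turning to a further pair of the class, the estimate of the gap in free energy is the gap in electronic energy, to within 0.6 kcal/mol in eight cases of ten; against a gap's 0.3 kcal/mol, a barrier's own median move is 4.1 kcal/mol: twice as much or more; how true the harmonic treatment is lies outside these numbers.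

This pair's gap moves by 0.2 kcal/mol, within the allowance of 0.6 kcal/mol; and an order that cannot be called in electronic energy is called in free energy: the lower barrier is the 4-(methoxycarbonyl)phenyl member's.

How often such an estimate holds was counted on some computed cases of the class; for further cases it may hold less often.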